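`[CH2:4]=[S+:1][O-:2].C[C:9]#[C:8]CC#N`

Two bonds have to be made, C4-C9 and O2-C8, and this is the step that makes them: `[CH2:4]=[S+:1][O-:2].C[C:9]#[C:8]CC#N>>C[C:9]1=[C:8](CC#N)[O:2][S:1][CH2:4]1`. On the left, the sulfine `[CH2:4]=[S+:1][O-:2]` offers its two ends: C4, the methylene carbon, and O2, the oxygen, with S1 between them. S1 carries the formal positive charge and O2 the formal negative one. The alkyne `C[C:9]#[C:8]CC#N` offers the two carbons of its triple bond: C9 carries a methyl group, and C8 carries a methylene that leads on to the cyano group. C4 goes to C9 and O2 goes to C8, so the new bonds tie the two ends of one molecule across the triple bond of the other. As drawn, no pair of atoms comes apart in this step. C4-S1 drops to a single bond. C9-C8 drops to a double bond, and the cyano group stays as drawn. The step drawn here, read from left to right, is a 1,3-dipolar cycloaddition of a sulfine (a thiocarbonyl oxide) to an alkyne.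

For anyone thinking of running this, two things are open. How high is the climb from the two separated molecules to the saddle point? And how far does that figure move when the same structures go through other methods?

Here the level is ωB97M-V/def2-TZVP//B3LYP-D3(BJ)/def2-SVP in the gas phase, energies are told in electronic energy and a barrier is measured from the separated molecules, save where something else is named. The climb comes out as a barrier of 21.5 kcal/mol above the separated molecules, in electronic energy at ωB97M-V/def2-TZVP//B3LYP-D3(BJ)/def2-SVP in the gas phase. That is one figure for one saddle point, and a practical reader wants to see what stands beside it.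

Hold the structures fixed and change only the method: what does the barrier read then? Level after level on the same structures (the saddle point and the minima on both sides, from B3LYP-D3(BJ)/def2-SVP), the barrier in electronic energy above the separated molecules in the gas phase reads 11.3 kcal/mol at B3LYP-D3(BJ)/def2-SVP, 15.7 kcal/mol at M06-2X/6-311+G(d,p), 11.0 kcal/mol at PBE0-D3(BJ)/def2-SVP, 23.8 kcal/mol at ωB97X-D/def2-TZVP and 21.5 kcal/mol at ωB97M-V/def2-TZVP. Each of those values can be set against the method that supplied the geometries, taking one method at a time. With B3LYP-D3(BJ)/def2-SVP as the reference, M06-2X/6-311+G(d,p)//B3LYP-D3(BJ)/def2-SVP gives a barrier, counted from the separated molecules, that is 4.4 kcal/mol higher, in electronic energy in the gas phase. Next, with B3LYP-D3(BJ)/def2-SVP as the reference, PBE0-D3(BJ)/def2-SVP//B3LYP-D3(BJ)/def2-SVP moves the barrier, counted from the separated molecules, by no more than 0.3 kcal/mol, in electronic energy in the gas phase: the two values count as about the same. Then, with B3LYP-D3(BJ)/def2-SVP as the reference, ωB97X-D/def2-TZVP//B3LYP-D3(BJ)/def2-SVP gives a barrier, counted from the separated molecules, that is 12.5 kcal/mol higher, in electronic energy in the gas phase.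

Where does the step lead? The product `C[C:9]1=[C:8](CC#N)[O:2][S:1][CH2:4]1` carries a ring of five atoms, C4, S1, O2, C8 and C9, with the methyl group on C9 and the cyanomethyl group on C8. The path shows a -55.0 kcal/mol reaction energy between the minima at the two ends of the path, in electronic energy at B3LYP-D3(BJ)/def2-SVP in the gas phase. The step has a -45.3 kcal/mol reaction energy between the minima at the two ends of the path, in electronic energy at ωB97M-V/def2-TZVP//B3LYP-D3(BJ)/def2-SVP in the gas phase.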